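`C=C(O)[C:2](=O)[C:3](=[O:9])[N:1](C)N`

A ketone carbonyl carbon, C2, and an amide carbonyl carbon, C3, are bonded to each other in the reaction `C=C(O)[C:2](=O)[C:3](=[O:9])[N:1](C)N>>[O+:9]#[C-:3].C=C(O)[C:2](=O)[N:1](C)N`, and N1 on C3 carries a methyl group and an amino group. What is called its class here: steps of two public data sets, computed anew, whose bonds form, break and change in order between the same elements and in the same pattern as this one's. The reactant `C=C(O)[C:2](=O)[C:3](=[O:9])[N:1](C)N` is an open chain with no ring. C2 bears a doubly bonded oxygen that carries no label and stays on C2 through the step. The other carbon neighbour of C2 bears a hydroxyl group and, through a carbon-carbon double bond, a terminal methylene group. C3 bears O9 as its doubly bonded oxygen, and its two other neighbours are C2 and N1. N1 has three neighbours: C3, the methyl carbon and the amino nitrogen. The amino group, the methyl group, the hydroxyl group and the methylene end take no part in the bond changes as drawn. Four bonds between the labelled atoms change. C2-C3 breaks and N1-C3 breaks, so C3 and O9 separate from the chain as one unit. N1-C2 forms. C3-O9 rises from a double to a triple bond. The new species are carbon monoxide `[C-:3]#[O+:9]`, in which C3 is bound to O9 alone, with a negative formal charge on C3 and a positive one on O9, and `C=C(O)[C:2](=O)[N:1](C)N`, in which C2 bears N1 in place of C3. At the saddle point N1, C2 and C3 form a three-membered ring, and C3-O9 lies outside it. Electronic energies in the gas phase, barriers from the minimum at the reactant end of the path; both levels on geometries from B3LYP-D3(BJ)/def2-SVP. The barrier of this step: 62.8 kcal/mol at M06-2X/def2-TZVP; 61.9 kcal/mol at ωB97M-V/def2-TZVP; the move, -0.9 kcal/mol. The class's own record, 58 steps computed alike: a median move of +0.1 kcal/mol, eight of ten from -0.9 kcal/mol to +0.8 kcal/mol: this step lies at the lower edge of that span. The class's median move, +0.1 kcal/mol, is small: what counts on a next step of this class computed alike is the allowance: the barrier at M06-2X/def2-TZVP with the median added came within 1.0 kcal/mol of the barrier at ωB97M-V/def2-TZVP in eight of ten or more of these steps. For this step the sum is 62.9 kcal/mol and the barrier at ωB97M-V/def2-TZVP 61.9 kcal/mol: 1.0 kcal/mol apart, within the allowance; taken as it is, the barrier at M06-2X/def2-TZVP misses that at ωB97M-V/def2-TZVP by 0.9 kcal/mol; this step is one of the 58 steps counted.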